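Question: for the fragmentation `C/[C:3](=[C:5](\O)[C:9]#N)[NH:4]C>>C[NH:4][C:9]#N.C[C:3]#[C:5]O`, how does a forecast made from the structures alone compare with the calculated transition state and its barrier?

The forecaster could see the drawn structures, the list of bonds that change, the level and the medium; it could see no calculated length, bond order or energy. The structures say this much. The reactant `C/[C:3](=[C:5](\O)[C:9]#N)[NH:4]C` carries a methylamino group on C3 and, on C5, a hydroxyl group and the cyano group whose carbon is C9. The products are `C[NH:4][C:9]#N` and `C[C:3]#[C:5]O`. To get there, N4-C9 forms, C5-C9 breaks and N4-C3 breaks, while the double bond between C3 and C5 is drawn as a triple bond in the second product. The four reacting atoms N4, C3, C5 and C9 close a ring of four atoms at the transition state.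

From this the forecaster reasoned that the cyano carbon would have to bend out of its linear arrangement in order to be handed from carbon to nitrogen. It reasoned that this distortion would be costly, that the conjugation of the reactant would be given up, and that building a triple bond bearing a hydroxyl group would add to the cost. The forecaster judged that the lone pair on nitrogen and the hydroxyl group could do little against the price of a four-centre shift, so a very high barrier was expected. The forecaster thought the two products to be far less stable than the conjugated reactant, so the transition state should look like the products and come late. On the lengths, the breaking carbon-carbon bond was expected to be largely broken, and the forming nitrogen-carbon contact was expected to be somewhat shorter than it.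

Now the calculated geometry, bond by bond. The new bond comes at the start: the optimised saddle point has N4-C9 measuring 1.47 Å at the transition state, against N4-C9 measuring 1.32 Å at the product end of the path. The blind forecast of 1.85 Å for N4-C9 at the transition state was 0.38 Å too long. The bond that holds the cyano group to the carbon chain is next. The calculation finds C5-C9 measuring 1.42 Å at the reactant end of the path and C5-C9 measuring 1.56 Å at the transition state. For this distance, the forecast of 2.05 Å for C5-C9 was 0.49 Å too long. The third bond of the ring has N4-C3 measuring 1.37 Å at the reactant end of the path and N4-C3 measuring 2.25 Å at the transition state.

How far has each bond come? A word on definitions is needed here: bond orders are Wiberg bond orders in the IAO basis and charges are IAO charges, at B3LYP-D3(BJ)/def2-SVP. In these terms, N4-C9 stands at 71% of its change in bond order at the transition state, and N4-C3 stands at 74% of its change in bond order. For the carbon-carbon bond to the cyano group, C5-C9 stands at 30% of its change in bond order. In the comparison of the two breaking bonds, the bond order of C5-C9 at the transition state, 0.79, is larger than that of N4-C3, 0.32. The link between the two chain carbons shows a bond order of 1.84 for C5-C3 at the transition state. Over the whole set, on average the three forming and breaking bonds stand at 58% of their change in bond order, and the computed structure has a synchronicity of 0.76 at the transition state. As to the course of the reaction, the path runs in one stage. On the position of the saddle point, the blind forecast that the transition state would be late does not hold: the transition state is central.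

What remains is the energy. The convention is as follows: the level is ωB97M-V/def2-TZVP//B3LYP-D3(BJ)/def2-SVP in the gas phase and the energies are given in electronic energy, unless something else is named; a barrier is counted from the minimum at the reactant end of the path. The two ends of the path are separated by a reaction energy in electronic energy between the minima at the two ends of the path at ωB97M-V/def2-TZVP//B3LYP-D3(BJ)/def2-SVP in the gas phase that comes to 39.5 kcal/mol. Two other functionals are available for the climb. One gives an 82.3 kcal/mol barrier in electronic energy above the minimum at the reactant end of the path at B3LYP-D3(BJ)/def2-SVP in the gas phase. Another gives a 90.9 kcal/mol barrier in electronic energy above the minimum at the reactant end of the path at M06-2X/def2-TZVP//B3LYP-D3(BJ)/def2-SVP in the gas phase. The reference level yields an 88.6 kcal/mol barrier in electronic energy above the minimum at the reactant end of the path at ωB97M-V/def2-TZVP//B3LYP-D3(BJ)/def2-SVP in the gas phase. Here the blind forecast of 62.0 kcal/mol for the barrier in electronic energy above the minimum at the reactant end of the path at ωB97M-V/def2-TZVP//B3LYP-D3(BJ)/def2-SVP in the gas phase was 26.6 kcal/mol too low.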